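The bonds at issue in `CN(C)C(=O)[C@:7]1(C)[CH2:9][O:3][C:4]1=O>>CN(C)C(=O)[C:7](C)=[CH2:9].O=[C:4]=[O:3]` are C7-C4, C9-O3, C7-C9 and O3-C4. The step drawn here, read from left to right, is a loss of carbon dioxide from a beta-lactone ([2+2] cycloreversion to an alkene). The reactant contains a four-membered ring whose atoms run in the sequence C7, C9, O3, C4, with a bond from C4 back to C7 closing the ring. C4 is a carbonyl carbon: it carries an exocyclic oxygen by a double bond and is singly bonded to the ring oxygen O3. O3 has two single bonds, one to C4 and one to C9. C9 is a methylene carbon with two hydrogens, bonded to O3 and to C7. C7 carries no hydrogen and is the one stereocentre of the reactant, drawn with a defined configuration. Beyond its two ring bonds, it bears a methyl group and a dimethylamide group, attached through the amide carbonyl carbon, and the amide nitrogen carries two methyl groups of its own. The two bonds that break, C7-C4 and C9-O3, stand on opposite sides of the ring. C7-C4 joins the substituted carbon to the carbonyl carbon, and C9-O3 joins the methylene carbon to the ring oxygen. The two remaining sides each gain a bond order: C7-C9 rises to a double bond, and O3-C4 rises to a double bond. One molecule thus gives two. In the alkene, C7 is a doubly bonded carbon that bears the methyl and dimethylamide groups, C9 is a terminal methylene end, and the stereocentre is gone. In the second product, C4 bears two doubly bonded oxygens, O3 and the former carbonyl oxygen. Both barriers count from the reactant at its lowest located minimum, at B3LYP-D3(BJ)/def2-SVP in the gas phase, with geometries and harmonic frequencies of that level; in this class one molecule passes through the saddle point. The energy that vibrations keep at absolute zero, the zero-point energy, differs between starting point and saddle point: that difference is added. 40.6 kcal/mol in electronic energy, 37.8 kcal/mol with zero-point energy: a correction of -2.8 kcal/mol. Over 170 counted reactions of the class: a median of -2.4 kcal/mol, -2.8 kcal/mol to -2.0 kcal/mol for four in five. Among these reactions a correction of -2.4 kcal/mol brought the electronic barrier to the one with zero-point energy, within a margin of 0.4 kcal/mol, in at least four cases in five. Here: 38.2 kcal/mol with the median correction, 37.8 kcal/mol by the calculation: 0.4 kcal/mol apart, inside the margin.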